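`C1CC[S:3]C1.N#Cc1ccc([C:1](=[O:9])[O:5][OH:6])cc1`

Look at the two partners as drawn, and start with the sulfur. S3 sits in a five-membered ring, with a methylene group on each side; the other four ring members are carbons, and S3 bears neither hydrogen nor oxygen. Now the other partner. Its reacting end is a short chain of atoms: C1 carries a double bond to O9 and a single bond to O5, O5 is bonded to O6, and O6 bears H6. C1 also stands on a benzene ring, and the cyano group sits on the ring carbon opposite. So you are looking at a peroxy acid group, with the oxygen-oxygen bond directly beside the carbonyl group.

Here is the reaction on the board: `C1CC[S:3]C1.N#Cc1ccc([C:1](=[O:9])[O:5][OH:6])cc1>>C1CC[S:3](=[O:6])C1.N#Cc1ccc([C:1]([OH:9])=[O:5])cc1`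

What do you see when you compare the two sides? On the right, S3 bears an oxygen, so the five-membered ring has become a sulfoxide, and its carbon skeleton is untouched. Which oxygen of the peroxy acid group does the sulfur receive? The terminal one, O6, the atom that bore H6. And the other partner? It ends as a carboxylic acid, still with its cyano group on the benzene ring. Where has H6 gone? It now stands on O9, the atom that was the carbonyl oxygen on the left. O5 and O9 both stay on C1, and you can see that they have traded roles: O5 is the carbonyl oxygen on the right. How much happens in this step, then? Two bonds form, two bonds break, and two others change their order. How high is the climb for all of that?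

No structure was relaxed in a solvent: each number there rests on single points at the gas-phase geometries and is set against the gas phase; energies are electronic, at B3LYP-D3(BJ)/def2-SVP, the barrier counted from the complex of the two partners; 0.5 kcal/mol or less counts as about the same. For this transfer of an oxygen atom the calculation gives a barrier of 11.5 kcal/mol in the gas phase. Acetonitrile lowers the barrier by 2.6 kcal/mol in the conductor-like model and lowers it by 1.8 kcal/mol in SMD. Toluene lowers the barrier by 1.4 kcal/mol in the conductor-like model and lowers it by 1.1 kcal/mol in SMD. In the conductor-like model the barrier comes out 1.2 kcal/mol lower in acetonitrile than in toluene. By charge is meant the IAO charge. As drawn, the named atoms are S3 of the ring and O6, O5, C1, O9 and H6 of the peroxy acid group: S3-O6 and H6-O9 form, O6-H6 and O6-O5 break, O5-C1 rises to a double bond and C1-O9 drops to a single bond. At the transition state the named atoms bear 0.56 e more charge, signs aside, than at the reactant end of the path. Take 100 steps computed alike whose named atoms bear over 0.10 e more charge, signs aside, at the transition state: acetonitrile in the conductor-like model lowers the barrier in 62 of them, leaves it about the same in 21 and raises it in 17; this step is among the 62 with the lower barrier; in SMD acetonitrile lowers this step's barrier.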